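`C/[N:1]=[N+:5](\C)[N-:7]C(=O)C(F)(F)F.C[CH:8]=[CH2:9]>>C[N:1]1[N:5](C)[N:7](C(=O)C(F)(F)F)[C@@H:8](C)[CH2:9]1`

`C/[N:1]=[N+:5](\C)[N-:7]C(=O)C(F)(F)F.C[Se][CH:8]=[CH2:9]>>C[Se][C@H:8]1[N:7](C(=O)C(F)(F)F)[N:5](C)[N:1](C)[CH2:9]1`

As drawn, from left to right, either reaction is a 1,3-dipolar cycloaddition of an azimine to an alkene.

The methyl member and the methylseleno member start from the same azimine, a chain of three nitrogens: N1, N5 and N7. N1 carries a methyl group and is double-bonded to N5. N5 carries a methyl group of its own and the formal plus charge. N7 carries the formal minus charge and a trifluoroacetyl group. Each alkene brings the same two reacting carbons: C9 is a bare methylene end, and C8 holds one hydrogen and one substituent. The bond making is the same in both members. N1-C9 forms and N7-C8 forms, so the two ends of the nitrogen chain close onto the two alkene carbons. N1-N5 drops to a single bond, and C9-C8 drops to a single bond. No single bond is cut anywhere in the drawing.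

The one group that is changed sits on C8, an atom that gains a bond. In the methyl member it is a methyl group, and the alkene is propene. In the methylseleno member it is a methylseleno group: selenium is bonded straight to C8 and carries a methyl group. Each product is a saturated ring of five atoms, N1, N5, N7, C8 and C9, with the formal charges gone and C8 drawn as a stereocentre.

Which barrier is the lower is said only for gaps over 1.0 kcal/mol; the kind of energy and the medium stay the same throughout: electronic energy, in the gas phase; the zero of both barriers is the separated molecules; no structure is optimised anew for either level: the geometries are those of B3LYP-D3(BJ)/def2-SVP.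

At B3LYP-D3(BJ)/def2-SVP, the methyl member has a barrier of 5.0 kcal/mol and the methylseleno member one of 2.2 kcal/mol; between the two lies a gap of 2.8 kcal/mol, the methylseleno member being the lower.

The methyl member comes to a barrier of 12.1 kcal/mol at ωB97M-V/def2-TZVP, the methylseleno member to one of 9.6 kcal/mol; the methylseleno member's is the lower by 2.5 kcal/mol.

The methyl member's barrier moves by +7.1 kcal/mol from B3LYP-D3(BJ)/def2-SVP to ωB97M-V/def2-TZVP, the methylseleno member's by +7.4 kcal/mol; the gap between the two, counted as the methylseleno member's barrier less the methyl member's, changes from -2.8 kcal/mol to -2.5 kcal/mol, by 0.3 kcal/mol.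

Across 192 counted pairs of 165 reactions in this class, the same change of level moves a barrier by 7.7 kcal/mol in the median and a pair's gap by 0.8 kcal/mol, sizes without sign; eight of ten gaps move by 1.4 kcal/mol or less; of the 120 pairs with a called gap at B3LYP-D3(BJ)/def2-SVP the order is the same at ωB97M-V/def2-TZVP for 94, the other way round for none and too close to call for 26; this pair is one of those counted.

When a further pair of the class is taken up, carry the gap over from B3LYP-D3(BJ)/def2-SVP to ωB97M-V/def2-TZVP unchanged and allow 1.4 kcal/mol, which covers eight cases of ten; a single barrier is another matter: its median move, 7.7 kcal/mol, is at least twice the gap's, 0.8 kcal/mol; these numbers leave aside how near either level comes to the truth.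

For this pair the gap's move is 0.3 kcal/mol: within the 1.4 kcal/mol that covers eight cases of ten; the methylseleno member has the lower barrier at B3LYP-D3(BJ)/def2-SVP and at ωB97M-V/def2-TZVP alike: the order holds.

How often such an estimate holds was counted on some computed cases of the class; for further cases it may hold less often.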